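The question: in the step `C[CH:1]=[N+:6]=[N-:2].CC(=O)[C:4]1=[CH:3]C(=O)C=CC1=O>>CC(=O)[C@:4]12C(=O)C=CC(=O)[C@H:3]1[C@H:1](C)[N:6]=[N:2]2`, which bonds change between which atoms, and what barrier does the calculation give for it? The step drawn here, read from left to right, is a 1,3-dipolar cycloaddition of a diazo compound to an alkene.

Two bonds have to be made, C1-C3 and N2-C4. Two drawn double bonds change with them: C1-N6 drops to a single bond, and C3-C4 drops to a single bond. N6-N2 is drawn as a double bond on each side of the arrow.

The molecule that supplies C1, N6 and N2 is diazoethane. Its chain runs from C1 through N6 to N2, with a formal positive charge on N6 and a formal negative charge on N2. C1 carries a methyl group and one hydrogen, and N2 is the terminal atom. The other molecule is acetyl-substituted para-benzoquinone, a six-membered ring with two ring carbonyl groups set opposite each other. The double bond C3-C4 lies in this ring, and each of its atoms is bonded to one of the ring carbonyl carbons. C3 carries one hydrogen and C4 carries the acetyl group. The second ring double bond and all three carbonyl groups stay as drawn. The pairing is the carbon end C1 with the hydrogen-bearing C3, and the terminal N2 with the acetyl-bearing C4.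

The product holds a new ring of C1, C3, C4, N2 and N6, fused to the six-membered ring along C3-C4, and the formal charges are gone. C1 now bears the methyl group, one hydrogen, C3 and N6. C3 bears its hydrogen, and C4 bears the acetyl group and N2. C1, C3 and C4 are drawn as stereocentres.

Electronic energies in the gas phase, barriers from the complex of the two partners; both levels on geometries from B3LYP-D3(BJ)/def2-SVP. From the separated molecules this step's barrier at B3LYP-D3(BJ)/def2-SVP reads -7.7 kcal/mol: the minus sign means that the saddle point lies below them; they first bind to a complex 12.4 kcal/mol below them, and from that complex the barriers here are counted. The depth of the complex is no sharp number here: in a double-zeta basis close partners borrow each other's basis functions, and that lowers both the complex and the transition state by a few kcal/mol against the separated molecules. The barrier of this step: 4.7 kcal/mol at B3LYP-D3(BJ)/def2-SVP; 5.0 kcal/mol at B3LYP-D3(BJ)/def2-TZVP; the move, +0.3 kcal/mol. Eight of ten of the 674 steps of its class computed alike show a move between +0.4 kcal/mol and +1.7 kcal/mol, with a median of +1.0 kcal/mol: this step lies under the lower end of that span. A next step of this class computed alike: its barrier at B3LYP-D3(BJ)/def2-SVP plus the class's median, give or take 0.7 kcal/mol, is what to expect at B3LYP-D3(BJ)/def2-TZVP: it held in eight of ten or more of these steps. On this step itself 4.7 kcal/mol with the median added gives 5.7 kcal/mol, 0.7 kcal/mol from the 5.0 kcal/mol at B3LYP-D3(BJ)/def2-TZVP: within that allowance; the allowance is the longer of the span's two sides, so a step beyond the span's nearer end can still lie within the allowance; without the median added the miss is 0.3 kcal/mol; this step is one of the 674 steps counted.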